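In `C[CH2:9][CH:5](C)[N:8]1[O:6][CH2:7]1>>C[CH2:9]/[N:8]=[CH:5]/C.[O:6]=[CH2:7]` the forecaster pictured a three-membered ring coming apart in a single step while an alkyl group shifts. Nitrogen N8 sits in that ring between O6 and C7, and it carries C5, which bears a hydrogen, a methyl group and the ethyl group attached through C9. The drawn products are `C/[CH:5]=[N:8]/[CH2:9]C`, with the ethyl group now on N8, and formaldehyde, `[CH2:7]=[O:6]`, made of C7 and O6. Read from the drawings, C9-N8 forms in the same step in which C5-C9, C7-N8 and N8-O6 break, so three bonds break and one forms. C5-N8 rises to a double bond, and C7-O6 rises to a double bond.

The forecaster reasoned that the saddle point must be reached by stretching bonds, with scant new bonding to pay for it. The forecaster judged that a saturated ethyl group would have no way to stabilise the partial charges of the bridge it would have to form between C5 and N8. It reasoned that a shift of an alkyl group onto nitrogen would be costly, and that here the shift would have to accompany the ring opening itself. Opening of the ring and the new carbon-oxygen double bond of formaldehyde should make the step exothermic and should lower the barrier below that of an unassisted alkyl shift. The forecaster concluded that these costs would outweigh those gains. At the saddle point, C9 should stand roughly midway between C5 and N8, with C5-C9 stretched accordingly. The forecaster thought N8-O6 weak and expected it to be elongated as well. The forecaster reasoned that the bond breaking and the shift would develop together and that the step would be moderately exothermic. The forecaster concluded that the transition state would be central.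

The height of the climb comes next. Energies are given in electronic energy at M06-2X/def2-TZVP//B3LYP-D3(BJ)/def2-SVP in the gas phase, unless something else is named, and a barrier is counted from the minimum at the reactant end of the path. With the saddle point and the minima on both sides kept as optimised at B3LYP-D3(BJ)/def2-SVP, the barrier in electronic energy above the minimum at the reactant end of the path in the gas phase comes to 53.0 kcal/mol at B3LYP-D3(BJ)/def2-SVP, 54.2 kcal/mol at ωB97M-V/def2-TZVP and 55.1 kcal/mol at M06-2X/def2-TZVP. The blind forecast of 58.0 kcal/mol for the barrier in electronic energy above the minimum at the reactant end of the path at M06-2X/def2-TZVP//B3LYP-D3(BJ)/def2-SVP in the gas phase lies 2.9 kcal/mol over the calculated value. For the whole step the calculation reports a reaction energy of -26.3 kcal/mol in electronic energy between the minima at the two ends of the path at M06-2X/def2-TZVP//B3LYP-D3(BJ)/def2-SVP in the gas phase.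

Turning to the geometry, the bond that C9 gives up appears with C5-C9 at 1.54 Å at the reactant end of the path and C5-C9 at 1.85 Å at the transition state. The forecast of 2.05 Å for C5-C9 is 0.20 Å longer than the calculated value. The bond that C9 takes up on the nitrogen side stands at C9-N8 at 1.83 Å, to be compared with C9-N8 at 1.45 Å at the product end of the path. Within the ring, the nitrogen-oxygen link shows N8-O6 at 1.48 Å at the reactant end of the path and N8-O6 at 2.21 Å at the transition state. The forecast of 1.95 Å for N8-O6 is 0.26 Å shorter than the calculated value. The other ring bond to nitrogen has C7-N8 at 1.42 Å at the reactant end of the path and C7-N8 at 1.59 Å at the transition state.

Bond orders and charges are the next thing to read. By bond order is meant the Wiberg bond order in the IAO basis, by charge the IAO charge, at B3LYP-D3(BJ)/def2-SVP. The bond order of N8-O6 at the transition state, 0.25, is smaller than that of C7-N8, 0.75, and the bond order of C7-N8 at the transition state, 0.75, is larger than that of C5-C9, 0.49. For the two double bonds of the products, the calculation has a bond order of 1.36 for C5-N8 at the transition state and a bond order of 1.31 for C7-O6. The optimised structures have O6 with a charge of -0.34 e at the reactant end of the path and O6 with a charge of -0.62 e at the transition state. For the ring nitrogen they have N8 with a charge of -0.12 e at the reactant end of the path and N8 with a charge of -0.19 e at the transition state.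

How far has each bond come? Within the ring, N8-O6 stands at 76% of its change in bond order, and C7-N8 stands at 26% of its change in bond order. Along the path C7-N8 lags behind N8-O6. Across the migration, C5-C9 stands at 51% of its change in bond order at the transition state, and C9-N8 stands at 44% of its change in bond order. Along the path the bonds change in one stage. The four forming and breaking bonds have made 49% of their change in bond order on average at the transition state, with a synchronicity of 0.81 at the transition state. The blind forecast that the transition state would be central holds: the saddle point is central.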